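What bonds change when these two molecules meet, and what can be said about the barrier of the step?

Start with the groups on the reacting atoms in the reaction as drawn: `CC(=O)[C:5]#[N+:6][O-:7].CO[C:9]#[CH:2]>>CO[c:9]1[o:7][n:6][c:5](C(C)=O)[cH:2]1`. The step drawn here, read from left to right, is a 1,3-dipolar cycloaddition of a nitrile oxide to an alkyne.

One molecule, `CC(=O)[C:5]#[N+:6][O-:7]`, offers a chain of three reacting atoms: C5, N6 and O7. C5 is triple-bonded to N6, N6 carries the formal positive charge, and O7 carries the formal negative charge and is bonded to N6 alone. Beyond that chain, C5 bears an acetyl group, which places a ketone carbonyl carbon directly on the reacting carbon. The other molecule, `CO[C:9]#[CH:2]`, is a terminal alkyne with its triple bond between C2 and C9. The two ends of that triple bond carry different groups: C2 bears one hydrogen, and C9 bears a methoxy group, attached through its oxygen.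

The labels pair the ends of the chain with the ends of the alkyne. The acetyl-bearing carbon C5 is joined to the hydrogen-bearing carbon C2, and O7 is joined to the methoxy-bearing carbon C9. Two bonds form: C5-C2 and O7-C9. C5-N6 drops to a double bond, and C2-C9 drops to a double bond. At the transition state, the reacting atoms form a ring of five atoms.

The product, `CO[c:9]1[cH:2][c:5](C(C)=O)[n:6][o:7]1`, is a neutral isoxazole. Its new ring links O7 to C9, and C5 is now bonded to C2; C5 still bears the acetyl group, C2 its hydrogen and C9 its methoxy group.

The geometries come from B3LYP-D3(BJ)/def2-SVP; the barriers, electronic energies in the gas phase, count from the complex of the two partners. From the separated molecules this step's barrier at B3LYP-D3(BJ)/def2-SVP reads 1.0 kcal/mol; they first bind to a complex 6.9 kcal/mol below them, and from that complex the barriers here are counted. The depth of the complex is no sharp number here: in a double-zeta basis close partners borrow each other's basis functions, and that lowers both the complex and the transition state by a few kcal/mol against the separated molecules. The barrier of this step: 7.9 kcal/mol at B3LYP-D3(BJ)/def2-SVP; 8.3 kcal/mol at B3LYP-D3(BJ)/def2-TZVP; the move, +0.4 kcal/mol. That move has a median of +0.3 kcal/mol in its class (122 steps computed alike) and runs from -0.3 kcal/mol to +0.8 kcal/mol in eight of ten: this step lies inside that span. Between B3LYP-D3(BJ)/def2-SVP and B3LYP-D3(BJ)/def2-TZVP the class's median move is small, +0.3 kcal/mol: on a next step of this class computed alike it is the allowance that counts: 0.6 kcal/mol around the barrier at B3LYP-D3(BJ)/def2-SVP with the median added, as in eight of ten or more of these steps. This step's own sum, 8.2 kcal/mol, misses its barrier at B3LYP-D3(BJ)/def2-TZVP by 0.1 kcal/mol: within the allowance; taken as it is, the barrier at B3LYP-D3(BJ)/def2-SVP misses that at B3LYP-D3(BJ)/def2-TZVP by 0.4 kcal/mol; this step is one of the 122 steps counted.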